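Start with the drawing, `C[C:5](C)=[N+:6](C1OCCO1)[BH3-:4]>>C[CH:5](C)[N:6](C1OCCO1)[BH2:4]`, and ask what sits on the atoms that react. C5 bears two methyl groups and a double bond to N6, and N6 carries the formal positive charge. What else is on N6? Two groups: B4 and a ring carbon. That ring has five members: one carbon with its hydrogen between two oxygens, and two methylene groups closing the loop. And B4? It holds three hydrogens and the formal negative charge, and one of those hydrogens is named H4. As drawn, from left to right, this step is a hydride shift from boron to carbon in the Lewis adduct of a borane and an imine. The step starts from the Lewis adduct of the borane and the imine, and the B-N bond stays; the saddle point and the path are computed here for that adduct alone, in the gas phase. Which bonds must change? You follow H4: B4-H4 breaks, H4-C5 forms, and C5-N6 drops to a single bond. What do you find new in the product? C5 is now a saturated carbon bearing the former H4 and its two methyl groups, B4 bears two hydrogens, and N6 and B4 are neutral as drawn. Barriers from the reactant at its lowest located minimum, in electronic energy, in the gas phase, on geometries optimised at B3LYP-D3(BJ)/def2-SVP. 22.2 kcal/mol at B3LYP/def2-SVP, 22.5 kcal/mol at B3LYP-D3(BJ)/def2-SVP: this step's barrier moves by +0.3 kcal/mol between the two. Computed alike, 108 steps of its class show a median move of 0.0 kcal/mol; eight of ten moves range from -0.5 kcal/mol to +0.6 kcal/mol: this step lies inside that span. The class's median move, 0.0 kcal/mol, is slight, and the allowance is what counts; take what B3LYP/def2-SVP gives for the barrier of a next step computed alike, add the class's median, and the result estimates the B3LYP-D3(BJ)/def2-SVP barrier within an allowance of 0.6 kcal/mol: the sum lay that near in eight of ten or more of the steps counted. Left as they are, this step's two barriers are 0.3 kcal/mol apart; the class's median added gives a sum of 22.2 kcal/mol, 0.3 kcal/mol away: within the allowance. This step belongs to the 108 steps counted.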